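`C/[CH:6]=[CH:7]\[CH:8]=[CH2:5].C/[N:2]=[CH:1]/C1CC1`

A methyl group sits on C6 and another on N2. A cyclopropyl group sits on C1. C5 is a plain methylene end. I write the step out: `C/[CH:6]=[CH:7]\[CH:8]=[CH2:5].C/[N:2]=[CH:1]/C1CC1>>C[C@H:6]1[CH:7]=[CH:8][CH2:5][C@@H:1](C2CC2)[N:2]1C`. As drawn, from left to right, this step is a hetero-Diels-Alder reaction of a diene with a heterodienophile. Now I read the bonds. C5-C1 forms. C6-N2 forms. C1-N2 drops to a single bond. C7-C6 and C5-C8 drop to single bonds, and C8-C7 rises to a double bond. The product holds a six-membered ring of N2, C1, C5, C8, C7 and C6.

How hard should this be? The forecaster reasoned that an imine with no electron-withdrawing group would make a poor frontier-orbital match with the diene. It thought the cyclopropyl group would give no help to an acceptor. The forecaster expected the methyl on C6 to get in the way of the forming C6-N2 bond. It concluded that each of these would push the barrier up. What about the energy of the whole step? Trading two pi bonds for two sigma bonds should pay well. The forecaster argued that the new carbon-nitrogen sigma bond would return less than an all-carbon case. The methyl and cyclopropyl neighbours in the product were expected to cost something too.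

I need a number now. The level is ωB97M-V/def2-TZVP//B3LYP-D3(BJ)/def2-SVP in the gas phase, the energies are given in electronic energy and a barrier is counted from the separated molecules, unless something else is named. The calculation gives a 29.6 kcal/mol barrier in electronic energy above the separated molecules at ωB97M-V/def2-TZVP//B3LYP-D3(BJ)/def2-SVP in the gas phase. The height of the climb: the blind forecast of 33.0 kcal/mol for the barrier in electronic energy above the separated molecules at ωB97M-V/def2-TZVP//B3LYP-D3(BJ)/def2-SVP in the gas phase was 3.4 kcal/mol too high.

I go through the kinds of energy one at a time. Zero-point energy comes in with a 31.8 kcal/mol barrier in electronic energy with zero-point energy above the separated molecules at ωB97M-V/def2-TZVP//B3LYP-D3(BJ)/def2-SVP in the gas phase. Enthalpy brings a 30.7 kcal/mol barrier in enthalpy above the separated molecules at ωB97M-V/def2-TZVP//B3LYP-D3(BJ)/def2-SVP in the gas phase. Free energy is the next kind, and I write down a 45.6 kcal/mol barrier in free energy (harmonic, 1 atm) above the separated molecules at ωB97M-V/def2-TZVP//B3LYP-D3(BJ)/def2-SVP in the gas phase. The low modes get their own treatment in a 46.0 kcal/mol barrier in free energy (low modes after Grimme, 1 atm) above the separated molecules at ωB97M-V/def2-TZVP//B3LYP-D3(BJ)/def2-SVP in the gas phase.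

One more choice remains. A standard state is the reference at which a free energy is quoted, and for a dissolved species that reference is a fixed concentration. On that footing I have a 43.7 kcal/mol barrier in free energy (harmonic, 1 M) above the separated molecules at ωB97M-V/def2-TZVP//B3LYP-D3(BJ)/def2-SVP in the gas phase. With the low modes treated again, I get a 44.1 kcal/mol barrier in free energy (low modes after Grimme, 1 M) above the separated molecules at ωB97M-V/def2-TZVP//B3LYP-D3(BJ)/def2-SVP in the gas phase.

Where does the count start? So far every count began at the separated molecules. The other start is the complex, and there I find a 31.0 kcal/mol barrier in electronic energy above the complex of the two partners at ωB97M-V/def2-TZVP//B3LYP-D3(BJ)/def2-SVP in the gas phase. From that same start I also note a 36.8 kcal/mol barrier in free energy (harmonic, 1 M) above the complex of the two partners at ωB97M-V/def2-TZVP//B3LYP-D3(BJ)/def2-SVP in the gas phase.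

Where does the step lead? The two sides stand at a -31.9 kcal/mol reaction energy in electronic energy between the separate, relaxed molecules of the two sides at ωB97M-V/def2-TZVP//B3LYP-D3(BJ)/def2-SVP in the gas phase. The blind forecast of -31.0 kcal/mol for the reaction energy in electronic energy between the separate, relaxed molecules of the two sides at ωB97M-V/def2-TZVP//B3LYP-D3(BJ)/def2-SVP in the gas phase was 0.9 kcal/mol too high, which counts as a hit. The path itself has a -30.5 kcal/mol reaction energy in electronic energy between the minima at the two ends of the path at ωB97M-V/def2-TZVP//B3LYP-D3(BJ)/def2-SVP in the gas phase. The geometry method has a -27.0 kcal/mol reaction energy in electronic energy between the minima at the two ends of the path at B3LYP-D3(BJ)/def2-SVP in the gas phase.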